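The forecaster had the two structures and the bonds that change. It had no number of the calculation. I start where it started, with the drawing, and I commit to that drawing before any number comes in.

I write the step out: `O=C(C(F)(F)F)[C:3]1=[CH:1][CH2:5][S:7][CH:2]=[CH:9]1>>O=C(C(F)(F)F)/[C:3]([CH:1]=[CH2:5])=[CH:9]/[CH:2]=[S:7]`.

As drawn, from left to right, this step is a six-electron ring opening of a 2H-thiopyran, in which the bond from sulfur to the saturated ring carbon breaks, to an open-chain thiocarbonyl compound with a cis middle double bond.

The reactant has a six-membered ring. The ring holds one sulfur and five carbons. I walk round it. S7 binds C5 and C2. C5 is the saturated carbon, a methylene, and it binds C1. C1 is double-bonded to C3. C3 carries the trifluoroacetyl group and binds C9. C9 is double-bonded to C2, and that brings me back to S7.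

Now the bonds. S7-C5 breaks. That is the one connection lost, and no new connection forms. One molecule goes to one isomer. C5-C1 rises to a double bond. C1-C3 drops to a single bond. C3-C9 rises to a double bond. C9-C2 drops to a single bond. S7-C2 rises to a double bond. That leaves a terminal methylene at C5 and a thiocarbonyl at C2. The trifluoroacetyl group stays on C3.

From here I follow the forecaster. It reasoned that a long and weak carbon-sulfur single bond would be easy to begin breaking. It reasoned that the new thiocarbonyl would be a poor pi bond, and that the open form would lie above the ring. The forecaster concluded that an uphill step should put the transition state toward the product. It expected S7-C5 to be stretched beyond a normal single bond there, and it expected the thiocarbonyl to be largely formed. The forecaster judged that the transition state would be late. It guessed a value for S7-C5 at that point, and it guessed a value for the barrier.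

Now I turn to the calculation. The path has a single stage. The transition state has a single imaginary frequency of 192i cm-1.

I begin with the bond that breaks. How stretched is it? The optimised structures have S7-C5 at 1.83 Å at the reactant end of the path and S7-C5 at 2.67 Å at the transition state. The forecast of 2.45 Å for S7-C5 was 0.22 Å too short.

Then I ask what the rest of the ring has done around that break. Bond orders are Wiberg bond orders in the IAO basis and charges are IAO charges, at B3LYP-D3(BJ)/def2-SVP. I take the bonds one group at a time. The transition state has a bond order of 1.64 for S7-C2 at the transition state, a bond order of 1.63 for C5-C1 and a bond order of 1.45 for C3-C9. Beside them it has a bond order of 1.24 for C1-C3 and a bond order of 1.31 for C9-C2. The bond that breaks keeps a bond order of 0.26 for S7-C5, and S7-C5 has made 80% of its change in bond order. The blind forecast that the transition state would be late holds: the transition state is late.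

What do the two atoms at the break carry? I compare each atom with itself along the path. The sulfur atom has 0.20 e on S7 at the reactant end of the path, then 0.02 e on S7 at the transition state. The saturated carbon has -0.32 e on C5 at the reactant end of the path, then -0.21 e on C5 at the transition state.

Energy remains. I need one convention before any energy: unless the sentence names something else, read every energy as electronic energy at ωB97M-V/def2-TZVP on geometries from B3LYP-D3(BJ)/def2-SVP in the gas phase and every barrier as measured from the minimum at the reactant end of the path. I take the two ends of the path, and the calculation gives a reaction energy of 30.9 kcal/mol at ωB97M-V/def2-TZVP//B3LYP-D3(BJ)/def2-SVP in the gas phase, in electronic energy, between the minima at the two ends of the path. The climb itself comes to a barrier of 34.6 kcal/mol at ωB97M-V/def2-TZVP//B3LYP-D3(BJ)/def2-SVP in the gas phase, in electronic energy, above the minimum at the reactant end of the path. The blind forecast of 29.0 kcal/mol for the barrier in electronic energy above the minimum at the reactant end of the path at ωB97M-V/def2-TZVP//B3LYP-D3(BJ)/def2-SVP in the gas phase was 5.6 kcal/mol too low.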